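`C[C:2]1=[C:5](C(F)(F)F)[CH2:6][N:7]=[N:9][CH2:8]1`

What happens to this ring when it gives up its two nitrogens, and how high is the barrier of that step?

Start with the groups on the reacting atoms: C2 carries a methyl group and C5 carries a trifluoromethyl group, and these two atoms share the ring's carbon-carbon double bond in `C[C:2]1=[C:5](C(F)(F)F)[CH2:6][N:7]=[N:9][CH2:8]1>>C[C:2]([C:5](C(F)(F)F)=[CH2:6])=[CH2:8].[N:7]#[N:9]`.

The step drawn here, read from left to right, is a retro-Diels-Alder loss of dinitrogen from a 3,6-dihydropyridazine to a diene.

The reactant is a six-membered ring of four carbons and two nitrogens. Walk round it from C5. This atom is bonded to the methylene carbon C6, and C6 is bonded to N7. N7 is joined by a double bond to N9, N9 is bonded to the methylene carbon C8, and C8 closes the ring at C2. Each methylene carbon bears two hydrogens and no other group, and the two nitrogens bear no substituent at all. The two ends of the ring differ: C6 stands next to the carbon with the trifluoromethyl group, and C8 stands next to the carbon with the methyl group.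

Now the changes, all in the same step. C6-N7 breaks and C8-N9 breaks, which opens the ring and releases the two nitrogens as one molecule. N7-N9 rises to a triple bond in dinitrogen, `N#N`. C5-C6 rises to a double bond, C2-C8 rises to a double bond, and C2-C5 drops to a single bond. The carbon product is the open-chain diene `[CH2:8]=[C:2](C)[C:5](=[CH2:6])C(F)(F)F`, in which C6 and C8 are now methylene ends.

The geometries come from B3LYP-D3(BJ)/def2-SVP; the barriers, electronic energies in the gas phase, count from the reactant at its lowest located minimum. This step's barrier reads 12.4 kcal/mol at M06-2X/def2-TZVP and 13.5 kcal/mol at ωB97M-V/def2-TZVP, a move by +1.1 kcal/mol. Among the 326 steps of its class computed alike the median move is +1.1 kcal/mol; between +0.9 kcal/mol and +1.5 kcal/mol lie eight of ten: this step lies inside that span. The barrier at M06-2X/def2-TZVP with the class's median added came within 0.4 kcal/mol of the barrier at ωB97M-V/def2-TZVP in eight of ten or more of these steps: allow for as much on a next step of the class. For this step too the sum came within the allowance: 13.5 kcal/mol, 0.0 kcal/mol from its barrier at ωB97M-V/def2-TZVP.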